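The two reactants are `O[CH2:4][OH:2]` and `C[CH:5]=[O:6]`. In the first, the methylene carbon C4 bears two hydroxyl groups, and O2 is the oxygen of one of them. In the second, the carbonyl carbon C5 bears a methyl group and a hydrogen, and it is doubly bonded to O6.

What has to happen to reach `C[CH:5]([O:6][CH2:4]O)[OH:2]`? The hydroxyl oxygen O2 ends up on the former carbonyl carbon, and the carbonyl oxygen ends up on the methylene carbon. The bond O2-C5 forms and the bond C4-O6 forms. The bond C4-O2 breaks. The bond C5-O6 drops to a single bond. The second hydroxyl group on C4 and the methyl group on C5 stay where they are, and O2 keeps its hydrogen.

What shape does the saddle point take? The reacting atoms O2, C4, O6 and C5 form a ring of four atoms there.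

How high is the barrier of such an exchange, and how does the number differ from one level to another? Before any number, the convention: energies are given in electronic energy at B3LYP-D3(BJ)/def2-SVP in the gas phase, unless something else is named, and a barrier is counted from the separated molecules. The saddle point and the minima on both sides were optimised at that level, and each further level is a single point on those structures. For the geometry's own level the calculation finds a barrier in electronic energy above the separated molecules at B3LYP-D3(BJ)/def2-SVP in the gas phase that comes to 57.5 kcal/mol.

What does the same functional and basis set give once the dispersion term is left off? The answer is a barrier in electronic energy above the separated molecules at B3LYP/def2-SVP//B3LYP-D3(BJ)/def2-SVP in the gas phase that comes to 61.2 kcal/mol. Set against the starting value, in electronic energy in the gas phase, the change from B3LYP-D3(BJ)/def2-SVP to B3LYP/def2-SVP//B3LYP-D3(BJ)/def2-SVP raises the barrier, counted from the separated molecules, by 3.7 kcal/mol.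

What of the two levels with the other basis set? The one taken up here yields a barrier in electronic energy above the separated molecules at M06-2X/def2-TZVP//B3LYP-D3(BJ)/def2-SVP in the gas phase that comes to 65.0 kcal/mol. Against the geometry's own level, in electronic energy in the gas phase, the change from B3LYP-D3(BJ)/def2-SVP to M06-2X/def2-TZVP//B3LYP-D3(BJ)/def2-SVP raises the barrier, counted from the separated molecules, by 7.5 kcal/mol.

One level remains. Its single points lead to a barrier in electronic energy above the separated molecules at ωB97M-V/def2-TZVP//B3LYP-D3(BJ)/def2-SVP in the gas phase that comes to 62.2 kcal/mol. As for the shift, in electronic energy in the gas phase, the change from B3LYP-D3(BJ)/def2-SVP to ωB97M-V/def2-TZVP//B3LYP-D3(BJ)/def2-SVP raises the barrier, counted from the separated molecules, by 4.7 kcal/mol.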